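In `C[C:4]1=[C:3](c2ccc(C#N)cc2)[CH2:8][CH:6]=[CH:10][CH2:5]1>>C[c:4]1[c:3](-c2ccc(C#N)cc2)[cH:8][cH:6][cH:10][cH:5]1.[H][H]`, one bond has to be made, H8-H5, and two have to be broken, H8-C8 and C5-H5. As drawn, from left to right, this step is a loss of dihydrogen from a cyclohexa-1,4-diene to an arene.

Which atoms hold these hydrogens? The reactant `C[C:4]1=[C:3](c2ccc(C#N)cc2)[CH2:8][CH:6]=[CH:10][CH2:5]1` has a six-membered carbon ring with two methylene carbons, C8 and C5. H8 is one of the two hydrogens on C8, and H5 is one of the two on C5. These two carbons stand opposite each other in the ring, and the new bond joins hydrogens that come from these two separate carbons.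

What sits next to the reacting carbons? C8 is bonded to C3 and C6, and C5 is bonded to C4 and C10. The two ring double bonds are C3-C4 and C10-C6. C3 bears a phenyl ring with a cyano group para to the point of attachment, C4 bears a methyl group, and C6 and C10 carry one hydrogen each.

What does the ring become? In the arene `C[c:4]1[cH:5][cH:10][cH:6][cH:8][c:3]1-c1ccc(C#N)cc1`, C8 and C5 carry one hydrogen each, and all six ring atoms are arene carbons. C8-C3, C8-C6, C4-C5 and C5-C10, drawn single in the reactant, are arene ring bonds in the product, as are C3-C4 and C10-C6. The second product, `[H][H]`, is dihydrogen, made of H8 and H5.

Each barrier stands above the reactant at its lowest located minimum; one level serves throughout, B3LYP-D3(BJ)/def2-SVP, and the energies are electronic; no structure was relaxed in a solvent model: each such model acts on the gas-phase geometries as they are.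

The barrier of this step is 45.2 kcal/mol in a conductor-like polarizable continuum model of acetonitrile, 45.4 kcal/mol in the SMD (solvation model based on density) continuum model of acetonitrile, and the shift is +0.2 kcal/mol.

Across the 117 steps counted in this class, the median of the shifts is +0.3 kcal/mol, and +0.2 kcal/mol to +0.3 kcal/mol is the span of eight in ten; this step belongs to those counted and lies at the lower edge of that span.

As for a further step of this class, the barrier in the SMD model of acetonitrile is estimated as the one in the conductor-like model of acetonitrile plus 0.3 kcal/mol; that estimate has a margin of 0.1 kcal/mol (so far does the span reach from its median); the margin is as wide as the shift scatters in the class and says nothing of a model's accuracy.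

For the step at hand, 45.2 kcal/mol plus 0.3 kcal/mol gives 45.5 kcal/mol; the calculation in the SMD model of acetonitrile gives 45.4 kcal/mol, and that leaves 0.1 kcal/mol, inside the margin; the barrier in the conductor-like model of acetonitrile, left as it is, lies 0.2 kcal/mol from the value computed in the SMD model of acetonitrile.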